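What does the barrier of this step come to in two kinds of calculation, and what do I allow for on a next step of its kind?

Let us begin with the groups on the reacting atoms, and here is the drawing: `[CH:3]#[N+:9][NH-:1].c1csc([C:2]#[CH:8])c1>>c1csc(-[c:2]2[cH:3][n:9][nH:1][cH:8]2)c1`. The step drawn here, read from left to right, is a 1,3-dipolar cycloaddition of a nitrile imine to an alkyne.

Take the left-hand molecule atom by atom. In `[CH:3]#[N+:9][NH-:1]` the chain runs C3, N9, N1. C3 is a terminal carbon that bears one hydrogen and is joined to N9 by a triple bond. N9 bears no hydrogen and carries the formal positive charge. N1 bears one hydrogen, carries the formal negative charge and is joined to N9 by a single bond. Hydrogen is the one substituent on this chain, at each of its two ends.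

The partner, `c1csc([C:2]#[CH:8])c1`, is an alkyne with a thiophene ring at one end. C2 is the inner alkyne carbon: it bears the thiophene ring, joined through the ring carbon next to sulfur. C8 is the terminal alkyne carbon and bears one hydrogen. C2 and C8 share a triple bond, and no bond of the thiophene ring changes in this step.

Now the bonds. Two bonds form, each between the two molecules: C3-C2 joins the carbon end of the chain to the inner alkyne carbon, and N1-C8 joins the nitrogen end to the terminal alkyne carbon. C3-N9 and C2-C8, triple as drawn in the reactants, are ring bonds in the product.

The product, `c1csc(-[c:2]2[cH:3][n:9][nH:1][cH:8]2)c1`, is a pyrazole, with a new ring of five atoms. In it C2 bears the thiophene ring, C3, C8 and N1 each bear one hydrogen, N9 bears none, and the formal charges are gone.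

On geometries from B3LYP-D3(BJ)/def2-SVP throughout: electronic energies in the gas phase, with barriers from the separated molecules. This step's barrier is 12.0 kcal/mol at B3LYP/def2-SVP and 6.5 kcal/mol at B3LYP-D3(BJ)/def2-SVP: it moves by -5.5 kcal/mol. Among the 103 steps of its class computed alike the median move is -5.8 kcal/mol; between -7.5 kcal/mol and -4.8 kcal/mol lie eight of ten: this step lies inside that span. In eight of ten or more of these steps the class's median, added to the barrier at B3LYP/def2-SVP, gave the barrier at B3LYP-D3(BJ)/def2-SVP to within 1.7 kcal/mol: on a next step of the class computed alike allow for that much. For this step the sum is 6.2 kcal/mol and the barrier at B3LYP-D3(BJ)/def2-SVP 6.5 kcal/mol: 0.3 kcal/mol apart, within the allowance; without the median added the miss is 5.5 kcal/mol; this step is itself among the 103 steps counted.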